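`C[C:3](N)=[O:1].[H]/N=[CH:9]/[NH2:6]`

Acetamide carries a methyl group and an amino group on its carbonyl carbon C3, with O1 as the carbonyl oxygen. Formamidine carries H9 on C9, and C9 also bears an imine nitrogen and the amino nitrogen N6, which holds H6 and one further hydrogen. The reaction as drawn is `C[C:3](N)=[O:1].[H]/N=[CH:9]/[NH2:6]>>C[CH:3](N)[OH:1].N=[C:9]=[NH:6]`.

Sorted by what happens to the bonds, this step stands with steps that start from two molecules, from a public data set, recomputed alike, in which likewise a carbon-hydrogen bond forms, a hydrogen-oxygen bond forms, a carbon-hydrogen bond breaks, a hydrogen-nitrogen bond breaks, a carbon-nitrogen single bond becomes a double bond and a carbon-oxygen double bond becomes a single bond. For the class it counts which bonds change and which of them share an atom, nothing else in the molecules; no member has more than 9 non-hydrogen atoms.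

Which hydrogens change partners? Formamidine hands two hydrogens to acetamide, one from carbon and one from nitrogen. H9 passes from C9 to C3: C9-H9 breaks and C3-H9 forms. H6 passes from N6 to O1: N6-H6 breaks and O1-H6 forms.

What becomes of the bonds between the heavy atoms? C3-O1 drops to a single bond, and N6-C9 rises to a double bond.

What shape do the reacting atoms take at the saddle point? They form a ring of six atoms, with both travelling hydrogens in it.

What is new in the products? Acetamide has become an amino alcohol, in which C3 now bears the former H9 and a hydroxyl oxygen. Formamidine has become carbodiimide, in which C9 stands between two double bonds to nitrogen and N6 bears one hydrogen.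

Counted from the separated molecules: electronic energies, gas phase, geometries from B3LYP-D3(BJ)/def2-SVP throughout.

Between B3LYP-D3(BJ)/def2-SVP and ωB97M-V/def2-TZVP this step's barrier moves by +9.7 kcal/mol: from 49.0 kcal/mol to 58.7 kcal/mol. The 47 steps of its class computed alike show +9.7 kcal/mol in the median for that change, eight of ten between +8.6 kcal/mol and +10.5 kcal/mol: this step lies inside that span. For a next step computed alike expect the barrier at ωB97M-V/def2-TZVP within 1.1 kcal/mol of its barrier at B3LYP-D3(BJ)/def2-SVP plus the class's median: of the steps counted, eight of ten or more bear that out. Left as it stands, this step's 49.0 kcal/mol at B3LYP-D3(BJ)/def2-SVP lies 9.7 kcal/mol from its barrier at ωB97M-V/def2-TZVP; adding the median gives 58.7 kcal/mol and leaves 0.0 kcal/mol: within the allowance. This step is itself among the 47 steps counted.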